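Which bonds have to be made and broken in `COC(=O)[C:9](C)=[N+:7]=[N-:4].C[C:3](C)=[S:1]>>COC(=O)[C@@:9]1(C)[N:7]=[N:4][C:3](C)(C)[S:1]1`? The step drawn here, read from left to right, is a 1,3-dipolar cycloaddition of a diazo compound to a thiocarbonyl group. Two bonds form, C9-S1 and N4-C3, and none breaks as drawn. C9-N7 drops to a single bond, and S1-C3 drops to a single bond.

What does the diazo compound bring to the step? Its reacting chain runs from C9 through N7 to N4. C9 is double-bonded to N7, and N7 is double-bonded to N4. The formal charges are plus on N7 and minus on N4. Besides N7, C9 carries a methyl group and a methyl ester group, whose carbonyl carbon is bonded directly to C9. C9 bears no hydrogen. No bond inside the ester group changes.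

What does the partner bring? It has four heavy atoms. S1 is double-bonded to C3 and has no other bond, and C3 carries two methyl groups. The bonds to these methyl groups stay as they are.

Which end meets which? C9 bonds to S1, and the terminal nitrogen N4 bonds to C3. N7 gains no new partner and stays between C9 and N4.

What is new in the product? It holds an uncharged ring of five atoms: C9, N7, N4, C3 and S1. C9 now bears the methyl group, the ester group, N7 and S1, four different substituents, and the drawing gives it a defined configuration. C3 bears its two methyl groups, N4 and S1. The link between N7 and N4 is drawn double on both sides of the arrow.

Gas phase, electronic energies, barriers from the separated molecules; the geometries come from B3LYP-D3(BJ)/def2-SVP. This step's barrier reads 12.2 kcal/mol at B3LYP/def2-SVP and 3.0 kcal/mol at B3LYP-D3(BJ)/def2-SVP, a move by -9.2 kcal/mol. The class's own record, 34 steps computed alike: a median move of -8.3 kcal/mol, eight of ten from -9.2 kcal/mol to -6.5 kcal/mol: this step lies at the lower edge of that span. The barrier at B3LYP/def2-SVP with the class's median added came within 1.8 kcal/mol of the barrier at B3LYP-D3(BJ)/def2-SVP in eight of ten or more of these steps: allow for as much on a next step of the class. For this step too the sum came within the allowance: 3.9 kcal/mol, 0.9 kcal/mol from its barrier at B3LYP-D3(BJ)/def2-SVP; with nothing added the two barriers lie 9.2 kcal/mol apart; this step is itself among the 34 steps counted.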